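The bonds to be made and broken, named by their atom labels, come straight off this drawing: `FC(F)(F)Oc1ccc([C:9]#[N+:4][CH-:3][CH:5]=[CH2:6])cc1>>FC(F)(F)Oc1ccc([C:9]2=[N:4][CH:3]=[CH:5][CH2:6]2)cc1`. The step drawn here, read from left to right, is a 1,5-electrocyclisation of a C-vinyl nitrile ylide. C9-C6 is the one bond to be made, and no pair of bonded atoms comes apart. The rest of the job is moving bond orders around.

On the left is an open chain of five heavy atoms: C9, N4, C3, C5 and C6. C9 carries the benzene ring, and that ring has a trifluoromethoxy group on the carbon para to C9. C9 is triple-bonded to N4, which bears the formal positive charge. C3, next along, bears the formal negative charge and one hydrogen. C5 also has one hydrogen, and C5-C6 is the vinyl double bond, with C6 as its methylene end.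

On the right, the same five atoms form a five-membered ring with one nitrogen in it, and the formal charges are gone. The new bond C9-C6 ties the two ends of the chain to each other. C9-N4 drops to a double bond. C3-C5 rises to a double bond. C5-C6 drops to a single bond. At the reacting atoms, C9 has the aryl group and no hydrogen, and it is bonded to N4 and C6 in the ring. C6 has two hydrogens and is the ring's methylene, between C5 and C9.

The geometries come from B3LYP-D3(BJ)/def2-SVP and stay the same at both levels; a reaction energy is the difference between the reactant and the product, each at its lowest located minimum; electronic energies in the gas phase are used throughout. For this step the calculation gives a reaction energy of -47.4 kcal/mol at M06-2X/def2-TZVP and of -50.8 kcal/mol at ωB97M-V/def2-TZVP, a shift of -3.4 kcal/mol. Over 99 counted steps of this class, shifts run from -4.2 kcal/mol to -3.2 kcal/mol in eight cases of ten, with a median of -3.9 kcal/mol; this step is among those counted and lies inside that span. With a further step of this class in hand, its reaction energy at M06-2X/def2-TZVP less 3.9 kcal/mol stands for the one at ωB97M-V/def2-TZVP, with a margin of 0.7 kcal/mol, that span's farthest reach from its median; such a margin covers the move from one level to the other and says nothing of the error left at the second. For this step the rule yields -47.4 kcal/mol less 3.9 kcal/mol, that is -51.3 kcal/mol; the calculation at ωB97M-V/def2-TZVP has -50.8 kcal/mol; the two values lie 0.5 kcal/mol apart, inside the margin.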